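`CC(C)(C)[C:1]1=[C:4](C#N)[C@@H:3]2O[C@H:5]1[CH:7]=[CH:2]2`

A tert-butyl group sits on C1 and a cyano group on C4, the two ends of the substituted double bond of the reactant; C5 stands next to C1, C3 stands next to C4, and C3 and C5 each bear one hydrogen: `CC(C)(C)[C:1]1=[C:4](C#N)[C@@H:3]2O[C@H:5]1[CH:7]=[CH:2]2>>CC(C)(C)[C:1]#[C:4]C#N.o1[cH:3][cH:2][cH:7][cH:5]1`. As drawn, from left to right, this step is a retro-Diels-Alder loss of an alkyne from a 7-oxanorbornadiene to a furan. The reactant `CC(C)(C)[C:1]1=[C:4](C#N)[C@H:3]2[CH:2]=[CH:7][C@@H:5]1O2` is a bicycle: a six-membered carbon ring spanned by an oxygen bridge, with a second double bond in the ring. Two bonds break, C3-C4 and C5-C1. No pair of atoms that were apart in the reactant becomes bonded; what is new on the product side lies in the order of bonds already drawn. C3 and C5 are stereocentres in the reactant, and they are stereocentres no longer in the furan. One product is the alkyne `CC(C)(C)[C:1]#[C:4]C#N`, with the tert-butyl group at one end of the triple bond and the cyano group at the other. The double bond C1-C4 rises to a triple bond. The other product, `[cH:7]1[cH:2][cH:3]o[cH:5]1`, is furan, a five-membered ring holding the oxygen and four carbons. In that ring C3-C2 rises to a double bond and C7-C5 rises to a double bond, while C2-C7 drops to a single bond. Each reaction energy is the difference between the separate, relaxed molecules of the two sides: what the product side has, less what the reactant side has; energies, geometries and harmonic frequencies alike come from B3LYP-D3(BJ)/def2-SVP, gas phase; in this class one molecule becomes two; 298.15 K, every species an ideal gas at 1 atm. In electronic energy the reaction energy is 11.4 kcal/mol, in free energy -4.4 kcal/mol: this step's correction comes to -15.8 kcal/mol. -13.8 kcal/mol is the entropy term by itself: splitting one molecule into two trades vibration for translation and rotation; beside the entropy term stands -2.0 kcal/mol of zero-point energy and thermal enthalpy. Whatever the class, over 8,144 computed steps in which one molecule becomes two, the largest with 24 non-hydrogen atoms, the median correction is -15.1 kcal/mol, four in five from -17.1 kcal/mol to -13.3 kcal/mol; a step of an unknown class can go by this: take 15.1 kcal/mol off its electronic reaction energy, give or take 2.0 kcal/mol. The margin is too narrow for some kinds of splitting, though, which take off about 18 kcal/mol. -15.6 kcal/mol is the median correction of 242 counted steps of this one class; four in five of them lie from -17.3 kcal/mol to -14.8 kcal/mol; this step's own correction lies inside that range. With the class known, take 15.6 kcal/mol off a further step's electronic reaction energy to get the one in free energy, with a margin of 1.7 kcal/mol, that range's farthest reach from its median; both margins are on the correction between the two kinds of energy, neither on the level's own error. The coarser rule, worked on this step, gives -3.7 kcal/mol where the calculation has -4.4 kcal/mol: 0.7 kcal/mol apart, inside the coarser rule's margin of 2.0 kcal/mol. With the class's median instead, 11.4 kcal/mol less 15.6 kcal/mol makes -4.2 kcal/mol, 0.2 kcal/mol away from the computed -4.4 kcal/mol, inside the class's margin of 1.7 kcal/mol; of the two the class's rule lands nearer.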